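Here is your step for today: `[H]/N=[C:5]([C:6](N)=O)/[CH:3]=[N:2]/C>>C[N:2]([C:6](N)=O)[CH:3]=[C:5]=N`. The forecaster's first thought on seeing it was that the carboxamide carbon C6 would walk from C5 over to N2 across the C3 bridge.

Before we follow that thought, read the drawing with me. C6 carries the carbonyl oxygen and the amino group, and it is bonded to C5. C5 also carries the terminal imine nitrogen with its hydrogen. C3 links C5 to N2, and N2 bears the methyl group. Which bonds have to change? C6-C5 breaks and C6-N2 forms. C5-C3 rises to a double bond and C3-N2 drops to a single bond. The reacting atoms C6, C5, C3 and N2 form a ring of four atoms at the transition state.

So how should such a shift run? The forecaster pictured the lone pair of N2 adding to the carbonyl carbon C6. The electrons of the C6-C5 bond would then flow back into the chain to build the cumulated double bond between C3 and C5. The forecaster reasoned that the amino group on C6 would make that carbon less electrophilic. The terminal imine nitrogen on C5 was thought to offer only modest help to the departing carbon.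

What about the energy of the whole step? The forecaster expected it to be clearly uphill, since the ketenimine would give up the conjugation of the diimine. The forecaster concluded that this would push the transition state toward the product side and make it late. How high should the barrier be? The forecaster argued that the four-membered bridging geometry would cost energy and that a strong carbon-carbon bond would have to be given up. The nucleophilic nitrogen was thought to lower the barrier somewhat, though not enough to make the step facile. At the transition state the forecaster expected C6-C5 to be stretched past its normal length and C6-N2 to be fairly short already.

Now we turn to what the calculation holds. Barriers are counted from the minimum at the reactant end of the path; unless something else is named they are given in electronic energy, in the gas phase, at ωB97M-V/def2-TZVP//B3LYP-D3(BJ)/def2-SVP. How high is the climb, then? The calculation gives a barrier of 74.3 kcal/mol in electronic energy above the minimum at the reactant end of the path at ωB97M-V/def2-TZVP//B3LYP-D3(BJ)/def2-SVP in the gas phase. The blind forecast of 38.0 kcal/mol for the barrier in electronic energy above the minimum at the reactant end of the path at ωB97M-V/def2-TZVP//B3LYP-D3(BJ)/def2-SVP in the gas phase was 36.3 kcal/mol too low. The step as a whole comes with a reaction energy of 13.5 kcal/mol in electronic energy between the minima at the two ends of the path at ωB97M-V/def2-TZVP//B3LYP-D3(BJ)/def2-SVP in the gas phase.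

Now the geometry, and you can take the breaking bond to start with. In the optimised structure you begin with C6-C5 at 1.54 Å at the reactant end of the path. You then find C6-C5 at 2.07 Å at the transition state. The forecast of 1.98 Å for C6-C5 was 0.09 Å too short, which counts as a hit.

What about the forming bond? Its end point is C6-N2 at 1.39 Å at the product end of the path. On the way there the path passes C6-N2 at 1.59 Å at the transition state. The forecast of 1.82 Å for C6-N2 was 0.23 Å too long.

Next you need a definition: by bond order is meant the Wiberg bond order in the IAO basis, by charge the IAO charge, at B3LYP-D3(BJ)/def2-SVP. With that in hand, how far have the bonds come? The forming and breaking bonds appear as C6-N2 with a bond order of 0.72 at the transition state and C6-C5 with a bond order of 0.37. In the chain you read C5-C3 with a bond order of 1.27 and C3-N2 with a bond order of 1.52.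

What of the charges on three of the atoms? You start with a charge of 0.39 e on C6 at the reactant end of the path, a charge of 0.09 e on C5 and a charge of -0.25 e on N2. You arrive at a charge of 0.44 e on C6 at the transition state, a charge of -0.03 e on C5 and a charge of -0.10 e on N2.

Does the path pause on the way? The path has a single stage, and along the path C6-N2 and C6-C5 change together. Bond by bond, C6-N2 has made 65% of its change in bond order at the transition state, and C6-C5 has made 60% of its change in bond order. On average the two forming and breaking bonds stand at 63% of their change in bond order, with a synchronicity of 0.96 at the transition state. The blind forecast that the transition state would be late holds: this is a late transition state.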